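`Cc1ccc(S(=O)(=O)N2CC[CH:4]([C:3](=[O:1])[NH:5][c:6]3ccc(Cl)c(C(F)(F)F)c3)CC2)c(C)c1`

We start on the board with three rings. A benzene ring carrying two methyl groups, one beside the sulfur and one opposite it, hangs from a sulfonyl group. The sulfur of that group is bonded to the nitrogen of a saturated piperidine ring. Across the piperidine ring from its nitrogen stands C4, and C4 carries the carbonyl carbon C3 with its oxygen O1. C3 is bonded in turn to N5, which holds H5 and, through C6, a second benzene ring. That ring carries a chlorine opposite C6, with a trifluoromethyl group beside the chlorine. Here is the whole molecule: `Cc1ccc(S(=O)(=O)N2CC[CH:4]([C:3](=[O:1])[NH:5][c:6]3ccc(Cl)c(C(F)(F)F)c3)CC2)c(C)c1`.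

The step is a rotation around the carbon-nitrogen bond of an N-aryl amide. On the carbon end of that bond we find O1 and C4, and on the nitrogen end H5 and C6. The sulfonyl group and its methyl-bearing ring stay at the far end of the board, attached through the piperidine ring. The neural network potential OrbMol v2 yielded both energies and geometries.

The drawing leaves several things open. Which group faces O1, and does that change? How far does the turning bond stretch at the top? Do the carbonyl bond and C3-C4 take part? Does N5 stay in one plane with its three neighbours? Does the aryl ring ride along stiffly, or does it turn too? And what does the crossing cost?

We follow H5 and C6 first. C6 and H5 trade places: C6 is on the side of O1 at the start, H5 at the end. The torsion O1-C3-N5-C6 is about 5° at the start, -61° at the saddle and about 180° at the end. The torsion O1-C3-N5-H5 reads 69° in the transition structure, against about 180° at the start and about 5° at the end. At the saddle point C6 and H5 straddle the carbonyl plane and lean toward O1.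

Now we take the bonds off the board. C3-N5 reads 1.46 Å in the transition structure, against 1.37 Å at the start and 1.38 Å at the end. At the start C3-O1 is 1.21 Å, at the transition state 1.20 Å, at the end 1.21 Å. At the saddle point C3-C4 is 1.50 Å; it is 1.52 Å at the start and 1.52 Å at the end. The sum of the three bond angles at N5 is 360° at the start, about 340° in the transition structure and 360° at the end. N5-C6 turns as well on the way.

OrbMol v2 mimics ωB97M-V with def2-TZVPD. We turn to the energies. Barriers start from the starting form, as gas-phase electronic energy, if nothing else is said. We find a barrier of 15.5 kcal/mol in electronic energy. The path was traced from a single initial conformer. Along the same path we write down a free energy barrier of 15.1 kcal/mol at 298 K and one atmosphere (low modes after Grimme). Beside these we note a return barrier of 13.1 kcal/mol in electronic energy. The step ends 2.4 kcal/mol above its start in electronic energy. In free energy at 298 K the end lies at 3.0 kcal/mol against the start. Only one of the two paths over the top was calculated.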